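The forecaster could see the two structures, the bonds that change, the level, the medium and what was asked, and it could see no number of the calculation. The step as drawn: `FC(F)(F)[C:5]([CH:4]=[C:2]=[O:8])=[O:1].C[C:3](CC(F)F)=[O:7]>>C[C@:3]1(CC(F)F)[O:1][C:5](C(F)(F)F)=[CH:4][C:2](=[O:8])[O:7]1`. As drawn, from left to right, this step is a [4+2] cycloaddition of an alpha-oxoketene with a carbonyl compound to a 1,3-dioxin-4-one. Partner A is `[O:8]=[C:2]=[CH:4][C:5](=[O:1])C(F)(F)F`, which bears O1, C2, C4, C5 and O8, and partner B is `C[C:3](=[O:7])CC(F)F`, which bears C3 and O7.

Reading the drawing: two bonds form, O1-C3 and C2-O7. The product holds a six-membered ring. C2 is the central ketene carbon and carries O8. C5 carries O1 and the trifluoromethyl group. C3 is the ketone carbon, with a methyl group and a difluoroethyl group on it.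

The forecaster reasoned that C2 should be the most electrophilic site, with O8 on it and the trifluoromethyl-bearing carbonyl in conjugation with it. It reasoned that O7 should be the nucleophile, its lone pair adding to C2. The forecaster thought that the contact of O1 with C3 should be weaker, with O1 a poor donor and C3 only moderately electrophilic. From this it expected C2-O7 to be a good way toward a single bond at the transition state, and it expected O1-C3 to trail well behind. The forecaster reasoned that the trifluoromethyl group should make the ketene more electrophilic, but it argued that the ketone would be a weak partner. The forecaster guessed its barrier above the complex from that balance. The forecaster concluded that one bond substantially formed and the other barely begun would make a central transition state.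

Now the optimised saddle point, which has a single imaginary frequency of 84i cm-1. Of the stretching of the two forming bonds in the imaginary mode, C2-O7 makes up 62%. Start with the bond to the ketene carbon: the structure has C2-O7 measuring 1.95 Å at the transition state. The forecast of 1.85 Å for C2-O7 came out 0.10 Å too short, which counts as a hit. The other contact shows O1-C3 measuring 2.37 Å. The forecast of 2.45 Å for O1-C3 came out 0.08 Å too long, which counts as a hit. For scale, the path closes with C2-O7 measuring 1.38 Å at the product end of the path and O1-C3 measuring 1.45 Å.

Next, how far the bonds have come. The bond orders are of Wiberg's kind, in the IAO basis and the charges are IAO charges, at B3LYP-D3(BJ)/def2-SVP. The saddle point has a bond order of 0.30 for C2-O7 at the transition state and a bond order of 0.08 for O1-C3. Along the chain of partner A there are a bond order of 1.25 for C5-C4, a bond order of 1.40 for C4-C2 and a bond order of 1.64 for O1-C5. The remaining two carbon-oxygen bonds stand at a bond order of 1.67 for C3-O7 and a bond order of 2.04 for O8-C2. C2-O7 has covered 29% of the way to its product bond order, and O1-C3 has covered 9% of the way to its product bond order. On average the two forming bonds stand at 19% of their change in bond order. The blind forecast that the transition state would be central does not hold: the saddle point is early.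

Then the energies. Energies are given in electronic energy at ωB97X-D/def2-SVP//B3LYP-D3(BJ)/def2-SVP in the gas phase, unless something else is named, and a barrier is counted from the complex of the two partners. Partner A carries an electronic distortion energy of partner A of 14.5 kcal/mol at B3LYP-D3(BJ)/def2-SVP in the gas phase. Partner B carries an electronic distortion energy of partner B of 3.2 kcal/mol at B3LYP-D3(BJ)/def2-SVP in the gas phase. Against these stands an electronic interaction energy of -23.6 kcal/mol between the two distorted partners at the transition state at B3LYP-D3(BJ)/def2-SVP in the gas phase. On the orbital side, the gap from the HOMO of partner A to the LUMO of partner B at B3LYP-D3(BJ)/def2-SVP, 7.0 eV, is larger than the gap from the HOMO of partner B to the LUMO of partner A at B3LYP-D3(BJ)/def2-SVP, 5.0 eV. The step as a whole comes with a -23.4 kcal/mol reaction energy in electronic energy between the minima at the two ends of the path at ωB97X-D/def2-SVP//B3LYP-D3(BJ)/def2-SVP in the gas phase. The climb itself comes out as a barrier of 7.5 kcal/mol in electronic energy above the complex of the two partners at ωB97X-D/def2-SVP//B3LYP-D3(BJ)/def2-SVP in the gas phase. The blind forecast of 18.0 kcal/mol for the barrier in electronic energy above the complex of the two partners at ωB97X-D/def2-SVP//B3LYP-D3(BJ)/def2-SVP in the gas phase came out 10.5 kcal/mol too high.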